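`CC(C)[C:2](C)=[C:9]=O.FC(F)C[CH:3]=[O:1]`

C2-C3 has to form, and C9-O1 has to form. Those are the two new bonds. C2-C9 drops to a single bond. C3-O1 drops to a single bond. No atom leaves either molecule. I write the whole step out to keep the labels straight: `CC(C)[C:2](C)=[C:9]=O.FC(F)C[CH:3]=[O:1]>>CC(C)[C@:2]1(C)[C:9](=O)[O:1][C@H:3]1CC(F)F`.

Now the partners, one at a time. In `C[C:2](=[C:9]=O)C(C)C`, C9 is doubly bonded to C2 and to its own oxygen. C2 carries a methyl group and an isopropyl group. In `[O:1]=[CH:3]CC(F)F`, C3 is doubly bonded to O1. C3 also carries a hydrogen and a difluoroethyl chain. The product `CC(C)[C@:2]1(C)[C:9](=O)[O:1][C@H:3]1CC(F)F` is drawn with a four-membered ring. Going round it, I pass C2, C3, O1 and C9. The oxygen on C9 stays as a carbonyl oxygen. That settles the structures.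

The geometries come next. The saddle point and the minima on both sides were optimised at B3LYP-D3(BJ)/def2-SVP, in gas phase. Two things are open. How high is the saddle point? And what do other levels give on those same geometries? I take them in turn.

Energies are given in electronic energy at B3LYP-D3(BJ)/def2-SVP in the gas phase, unless something else is named, and a barrier is counted from the separated molecules. The calculation finds an 18.7 kcal/mol barrier in electronic energy above the separated molecules at B3LYP-D3(BJ)/def2-SVP in the gas phase. For the step as a whole, I write down a reaction energy of -36.8 kcal/mol in electronic energy between the separate, relaxed molecules of the two sides at B3LYP-D3(BJ)/def2-SVP in the gas phase.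

Now the single points. I take the level with the same basis set first. For the saddle point I get a 27.5 kcal/mol barrier in electronic energy above the separated molecules at B3LYP/def2-SVP//B3LYP-D3(BJ)/def2-SVP in the gas phase. For the step as a whole I note a reaction energy of -29.7 kcal/mol in electronic energy between the separate, relaxed molecules of the two sides at B3LYP/def2-SVP//B3LYP-D3(BJ)/def2-SVP in the gas phase. How big is the shift against the geometry's own level? In electronic energy in the gas phase, the change from B3LYP-D3(BJ)/def2-SVP to B3LYP/def2-SVP//B3LYP-D3(BJ)/def2-SVP raises the barrier, counted from the separated molecules, by 8.8 kcal/mol.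

One level remains, with another functional and another basis set. What does it give for the saddle point? Here I have a 25.4 kcal/mol barrier in electronic energy above the separated molecules at ωB97X-D/6-311+G(d,p)//B3LYP-D3(BJ)/def2-SVP in the gas phase. The two sides of the step stand at a reaction energy of -38.0 kcal/mol in electronic energy between the separate, relaxed molecules of the two sides at ωB97X-D/6-311+G(d,p)//B3LYP-D3(BJ)/def2-SVP in the gas phase. And the shift? In electronic energy in the gas phase, the change from B3LYP-D3(BJ)/def2-SVP to ωB97X-D/6-311+G(d,p)//B3LYP-D3(BJ)/def2-SVP raises the barrier, counted from the separated molecules, by 6.7 kcal/mol.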